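`C1N(CCN(C(=O)c2oc(cc2)[N+]([O-])=O)C1)c1c2c([c:7]([F:4])[c:5]([c:2](c2)[Cl:6])-[c:10]2[cH:8]c(cc[c:3]2[F:9])OC)ncn1`

I start at C10-C5, the bond that carries the whole motion. `C1N(CCN(C(=O)c2oc(cc2)[N+]([O-])=O)C1)c1c2c([c:7]([F:4])[c:5]([c:2](c2)[Cl:6])-[c:10]2[cH:8]c(cc[c:3]2[F:9])OC)ncn1` On the C10 side I see a benzene ring. A methoxy group sits on its carbon next to C8. On the C5 side I see the benzene half of a quinazoline. C5 and its neighbours C2 and C7 belong to that half. The pyrimidine half carries a piperazine, joined through one ring nitrogen. The other piperazine nitrogen forms an amide with a furan carbonyl, and that furan bears a nitro group. No bond forms or breaks here, and start and end are drawn alike. The motion is the passage of two joined aromatic rings through a common plane. I set the piperazine and furan tail aside, far from the moving bond. Geometries and energies were taken from OrbMol v2, a neural network potential. I read the neighbours of the bond next. Around C10-C5, C3 bears a fluorine, C8 bears a hydrogen, C2 bears a chlorine and C7 bears a fluorine. In the flat form C3 lines up with C7, and C8 with C2. The drawing leaves several things open. How far apart do the ring planes sit at the start? How flat does the saddle point get? Does C10-C5 stretch on the way? Does the angle at C5 open? Which atoms come nearest on each edge? What is the barrier? Do start and end sit level? I take the geometry first. At the start the angle between the two ring planes is about 65°, at the saddle point 3°, at the end about 65°. The torsion C3-C10-C5-C2 measures -176° in the transition structure. At the start C10-C5 is 1.48 Å, at the transition state 1.51 Å, at the end 1.48 Å. At the start the angle C10-C5-C7 is 120°, at the saddle point 124°, at the end 120°. On the edge where C3 faces C7, the closest contact at the saddle point is F9···F4 at 2.29 Å. On the edge where C8 faces C2, the closest contact at the saddle point is H8···Cl6 at 2.21 Å. The potential aims to copy ωB97M-V with def2-TZVPD. I turn to the energies now. Energies are gas-phase electronic energy, counted from the starting minimum. The passage goes over a saddle point 22.5 kcal/mol above the start. The barrier comes from a single initial conformer. The end minus the start comes to 0.0 kcal/mol, and the two count as level. Only this passage was computed, not the one that brings C3 past C2.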